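What does this azomethine imine do with propene, and how high is the barrier?

Start with the two reactants as drawn, `CC(=O)[N-:2][N+:4](C)=[CH2:6]` and `C[CH:9]=[CH2:3]`. In the azomethine imine, N2 carries an acetyl group and a formal negative charge. Its neighbour N4 carries a methyl group and a formal positive charge, and N4 is doubly bonded to C6, a methylene carbon with hydrogens as its only other neighbours. So the three atoms N2, N4 and C6 stand in a row, with the acetyl group on one end of that row and two hydrogens on the other. In propene, the double bond joins C9 and C3. C9 bears the methyl group and one hydrogen, and C3 is the methylene end.

Now look at the other side of the arrow, `CC(=O)[N:2]1[N:4](C)[CH2:6][C@@H:9](C)[CH2:3]1`. Read its connections atom by atom. C6 is now bonded to C9, and N2 is now bonded to C3. The methyl-bearing carbon of propene has therefore met the methylene carbon of the azomethine imine, and the methylene end of propene has met the acetyl-bearing nitrogen. The product holds a saturated five-membered ring of two nitrogens and three carbons. The acetyl group and both methyl groups are all still in place, the bond between the two nitrogens stays, and both nitrogens are neutral as drawn. C9 is a stereocentre in the product. Two bonds form, C6-C9 and N2-C3. C6-N4 drops to a single bond, and C9-C3 drops to a single bond. The drawing leaves open how high the barrier to these changes is. The transition state in question is the exo one.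

Each number in a solvent rests on single points at the gas-phase geometries, in electronic energy at B3LYP-D3(BJ)/def2-SVP, and is set against the gas phase; the barrier is counted from the complex of the two partners; up to 0.5 kcal/mol counts as about the same. For this exo transition state the calculation finds a barrier of 9.3 kcal/mol in the gas phase. With the conductor-like model, acetonitrile raises the barrier by 1.3 kcal/mol; toluene raises it by 0.7 kcal/mol. With SMD, acetonitrile raises the barrier by 1.0 kcal/mol; toluene raises it by 0.3 kcal/mol: the second counts as about the same as in the gas phase. Which of the two continuum models is used, the conductor-like one or SMD, moves the barrier by no more than 0.5 kcal/mol for either solvent. By charge is meant the IAO charge. The labelled atoms are N2 with its acetyl group, N4 with its methyl group, the methylene carbon C6, and the two alkene carbons C9 and C3 of propene; at them C6-C9 and N2-C3 form, C6-N4 drops to a single bond, and C9-C3 drops to a single bond. At the transition state the labelled atoms bear 0.22 e less charge, signs aside, than at the reactant end of the path. Take 100 steps computed alike whose labelled atoms bear over 0.10 e less charge, signs aside, at the transition state: acetonitrile in the conductor-like model lowers the barrier in 31 of them, leaves it about the same in 35 and raises it in 34; this step is among the 34 with the higher barrier; in SMD acetonitrile raises this step's barrier.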